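`[F:1][C:3][Cl:8].Cc1ccc([SiH:5](C)C)cc1`

The bonds to settle are C3-Si5, C3-H5 and Si5-H5, in `[F:1][C:3][Cl:8].Cc1ccc([SiH:5](C)C)cc1>>Cc1ccc([Si:5](C)(C)[C@H:3]([F:1])[Cl:8])cc1`. Comparing the two sides, C3-Si5 forms, C3-H5 forms and Si5-H5 breaks, so two bonds are made at C3 and one is lost at Si5. The step drawn here, read from left to right, is an insertion of a singlet carbene into the Si-H bond of a hydrosilane. Partner A is `[F:1][C:3][Cl:8]`, which bears F1, C3 and Cl8, and partner B is `Cc1ccc([SiH:5](C)C)cc1`, which bears H5 and Si5. The drawing shows C3 bearing only F1 and Cl8 at the start, while Si5 bears H5, two methyl groups and a benzene ring with a methyl group para to it. In the product, C3 is bonded to F1, Cl8, the former H5 and Si5.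

None of this tells what the path looks like. Does C3 take up Si5 and H5 in a single event, or is there an intermediate on the way? And how stretched is the old bond at the saddle point? The optimised structure has C3-Si5 at 2.33 Å and C3-H5 at 1.70 Å and Si5-H5 at 1.56 Å at the transition state. For comparison, partner B enters with Si5-H5 measuring 1.50 Å at the reactant end of the path. The new bonds finish with C3-Si5 measuring 1.93 Å at the product end of the path and C3-H5 measuring 1.10 Å.

Lengths alone leave open how far each bond has come, and that needs a measure. The bond orders are of Wiberg's kind, in the IAO basis and the charges are IAO charges, at B3LYP-D3(BJ)/def2-SVP. The saddle point carries a C3-Si5 bond order of 0.32 at the transition state, a C3-H5 bond order of 0.34 and an Si5-H5 bond order of 0.58. As progress, on average the three forming and breaking bonds stand at 36% of their change in bond order, and the saddle point is early. What about the hydrogen in transit? Si5-H5 and C3-H5 are about equally far along at the transition state. The single-event question can now be answered: along the path the bonds change in one stage.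

Which way do electrons go, and what does the geometry cost? Both questions need energies. Unless something else is named, an energy here is a free energy (harmonic, 1 atm) at ωB97M-V/def2-TZVP on geometries from B3LYP-D3(BJ)/def2-SVP in the gas phase and a barrier is counted from the separated molecules. Which pair of frontier orbitals lies closer? The gap from the HOMO of partner A to the LUMO of partner B at B3LYP-D3(BJ)/def2-SVP, 7.2 eV, is larger than the gap from the HOMO of partner B to the LUMO of partner A at B3LYP-D3(BJ)/def2-SVP, 3.6 eV. The atoms can be checked too: C3 carries 0.10 e on C3 at the reactant end of the path and 0.02 e on C3 at the transition state. Si5 carries 0.95 e on Si5 at the reactant end of the path and 1.03 e on Si5 at the transition state.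

What does it take to bend each partner into shape? The electronic distortion energy of partner B at B3LYP-D3(BJ)/def2-SVP in the gas phase, 4.6 kcal/mol, is larger than that of partner A, 0.6 kcal/mol. Set against this, the calculation has an electronic interaction energy of -4.0 kcal/mol between the two distorted partners at the transition state at B3LYP-D3(BJ)/def2-SVP in the gas phase.

That leaves the height of the climb, which no drawing can give. The calculation arrives at a 17.8 kcal/mol barrier at ωB97M-V/def2-TZVP//B3LYP-D3(BJ)/def2-SVP in the gas phase, in free energy (harmonic, 1 atm), above the separated molecules. And where does the step end? It ends with a reaction energy of -54.6 kcal/mol at ωB97M-V/def2-TZVP//B3LYP-D3(BJ)/def2-SVP in the gas phase, in free energy (harmonic, 1 atm), between the separate, relaxed molecules of the two sides.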